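In `C/[C:2](=[CH:8]/[CH-:10][N+:5](c1c(F)c(F)c(F)c(F)c1F)=[CH2:4])[CH3:3]>>C[C:2](/[CH:8]=[CH:10]\[N:5](c1c(F)c(F)c(F)c(F)c1F)[CH3:4])=[CH2:3]` you have one bond to make, H3-C4, and one bond to break, H3-C3. The step drawn here, read from left to right, is a [1,6] shift of hydrogen from a methyl group, cis to the dipole on the far carbon of the vinyl group, to the methylene end of a vinyl azomethine ylide, giving an N-methyl-1-aminodiene. What does that do to the rest of the skeleton? Read the two sides of the arrow, atom by atom. On the left, C2 carries a double bond to C8, C3 is a methyl carbon on C2, C10 bears the formal negative charge, and N5 bears the formal positive charge and a double bond to C4. On the right, both formal charges are gone. C3-C2 rises to a double bond, C8-C10 rises to a double bond, C2-C8 drops to a single bond, and N5-C4 drops to a single bond. The pentafluorophenyl ring stays on N5 on both sides, and C4 ends up as a methyl carbon on that nitrogen.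

Where do the structures come from? The saddle point and the minima on both sides were optimised at B3LYP-D3(BJ)/def2-SVP. Every other level you meet here is a single point on those geometries. So you have three questions to keep in mind. How high is the barrier for moving H3 from C3 to C4? What is the energy of the whole step? And how far do these numbers differ from level to level?

The level is B3LYP-D3(BJ)/def2-SVP in the gas phase, the energies are given in electronic energy and a barrier is counted from the reactant at its lowest located minimum, unless something else is named. The calculation gives a 4.0 kcal/mol barrier above the reactant at its lowest located minimum, in electronic energy at B3LYP-D3(BJ)/def2-SVP in the gas phase. For the whole step you get a reaction energy of -27.4 kcal/mol between the reactant and the product, each at its lowest located minimum, in electronic energy at B3LYP-D3(BJ)/def2-SVP in the gas phase.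

Now keep those structures and walk through the other levels, one name at a time. What happens if you change the basis set alone? You arrive at a 6.6 kcal/mol barrier above the reactant at its lowest located minimum, in electronic energy at B3LYP-D3(BJ)/def2-TZVP//B3LYP-D3(BJ)/def2-SVP in the gas phase. Beside that barrier stands a reaction energy of -25.7 kcal/mol between the reactant and the product, each at its lowest located minimum, in electronic energy at B3LYP-D3(BJ)/def2-TZVP//B3LYP-D3(BJ)/def2-SVP in the gas phase. From B3LYP-D3(BJ)/def2-SVP to B3LYP-D3(BJ)/def2-TZVP//B3LYP-D3(BJ)/def2-SVP the barrier, counted from the reactant at its lowest located minimum, rises by 2.6 kcal/mol; both barriers are in electronic energy in the gas phase.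

Next comes a second functional, with two basis sets, one after the other. The first of the pair yields a 3.4 kcal/mol barrier above the reactant at its lowest located minimum, in electronic energy at M06-2X/6-31G(d)//B3LYP-D3(BJ)/def2-SVP in the gas phase. The whole step there comes to a reaction energy of -33.5 kcal/mol between the reactant and the product, each at its lowest located minimum, in electronic energy at M06-2X/6-31G(d)//B3LYP-D3(BJ)/def2-SVP in the gas phase. From B3LYP-D3(BJ)/def2-SVP to M06-2X/6-31G(d)//B3LYP-D3(BJ)/def2-SVP the barrier, counted from the reactant at its lowest located minimum, moves by 0.6 kcal/mol: the two values count as about the same; both barriers are in electronic energy in the gas phase.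

And the other basis set with that functional? Here you find a 5.0 kcal/mol barrier above the reactant at its lowest located minimum, in electronic energy at M06-2X/6-311+G(d,p)//B3LYP-D3(BJ)/def2-SVP in the gas phase. For the whole step, the entry is a reaction energy of -33.5 kcal/mol between the reactant and the product, each at its lowest located minimum, in electronic energy at M06-2X/6-311+G(d,p)//B3LYP-D3(BJ)/def2-SVP in the gas phase. From B3LYP-D3(BJ)/def2-SVP to M06-2X/6-311+G(d,p)//B3LYP-D3(BJ)/def2-SVP the barrier, counted from the reactant at its lowest located minimum, moves by 1.0 kcal/mol: the two values count as about the same; both barriers are in electronic energy in the gas phase.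

One functional remains, with one basis set. What does it say about H3 on its way to C4? The calculation puts the step at a 5.6 kcal/mol barrier above the reactant at its lowest located minimum, in electronic energy at ωB97M-V/def2-TZVP//B3LYP-D3(BJ)/def2-SVP in the gas phase. From end to end you have a reaction energy of -33.1 kcal/mol between the reactant and the product, each at its lowest located minimum, in electronic energy at ωB97M-V/def2-TZVP//B3LYP-D3(BJ)/def2-SVP in the gas phase. From B3LYP-D3(BJ)/def2-SVP to ωB97M-V/def2-TZVP//B3LYP-D3(BJ)/def2-SVP the barrier, counted from the reactant at its lowest located minimum, rises by 1.6 kcal/mol; both barriers are in electronic energy in the gas phase.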